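On seeing the structures, the forecaster thought of the reactant `O[c+:5]1[n-:8][cH:3][n:1][nH:6]1` as a charge-separated form of a hydroxy-substituted five-membered ring, with the formal positive charge on C5 and the formal negative charge on N8. The forecaster reasoned that opening such a ring should release the stored charge separation. It reasoned that the negative charge on N8 could flow into the cumulated double bonds of the product, and that the positive charge on C5 would be quenched by the lone pair of N6. The bond between the two nitrogens was thought to be cheap to break in a small ring. Against this, the forecaster argued that moving a hydrogen between neighbouring atoms would need a tight three-centre arrangement, and it expected this to be the costly part of the step. From these two opposing considerations the forecaster inferred its value for the barrier. For the geometry, the forecaster pictured a nitrogen-nitrogen bond that would be clearly stretched but not gone, with the hydrogen expected to sit between its carbon and its nitrogen. The forecaster judged that bond breaking and bond forming would be about equally advanced, and that the transition state should therefore be central.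

What can be read from the drawn structures is as follows. The labelled reaction is `O[c+:5]1[n-:8][cH:3][n:1][nH:6]1>>O[C:5]([N:8]=[C:3]=[NH:1])=[NH:6]`. In the reactant the ring holds C5, N8, C3, N1 and N6, with the hydroxyl group on C5 and the hydrogen H3 on C3. In the product `[NH:1]=[C:3]=[N:8][C:5](=[NH:6])O` there is no ring. N1-N6 breaks, C3-H3 breaks, and N1-H3 forms. The product is a single open chain in which C3 stands between N8 and N1, and C5 carries the hydroxyl group, N8 and N6.

The energies at ωB97X-D3/def2-TZVP are electronic energies in the gas phase, each side as the set optimised it: the energies and the saddle point come from the data set of Grambow, Pattanaik and Green, which checked that the motion of the imaginary mode fits the bonds that change and reports no path followed down from the saddle point. Ours, at B3LYP-D3(BJ)/def2-SVP on the set's geometries, are the bond orders (Wiberg, IAO basis), the IAO charges and any energy named at that level.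

The geometry comes next in the discussion. The calculation gives N1-N6 at 1.36 Å in the reactant and C3-H3 at 1.08 Å. At the saddle point the calculation gives 1.50 Å for N1-H3 and 1.19 Å for C3-H3 and 2.41 Å for N1-N6 at the transition state. For reference on the new bond to hydrogen, the calculation gives N1-H3 at 1.01 Å in the product. The mode that marks the saddle point has a single imaginary frequency of 904i cm-1.

The bond orders describe the same picture in another currency. On the ring bond between the nitrogens: N1-N6 stands at 80% of its change in bond order at the transition state. On the two bonds to hydrogen: C3-H3 stands at 37% of its change in bond order, and N1-H3 stands at 27% of its change in bond order. Bond breaking, chiefly that of N1-N6, is thus further ahead of bond forming than the forecaster expected. On the two breaking bonds: N1-N6 is further along than C3-H3 at the transition state, and the bond order of N1-N6 at the transition state, 0.25, is smaller than that of C3-H3, 0.59. As an overall figure, on average the three forming and breaking bonds stand at 48% of their change in bond order at the transition state. The calculation also gives a synchronicity of 0.67 at the transition state. Among the bonds of the skeleton, the calculation finds C3-N1 with a bond order of 1.83 at the transition state and C5-N6 with a bond order of 1.71.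

The charges on the two nitrogens that part can be set side by side. The calculation assigns N6 with a charge of -0.16 e in the reactant and N1 with a charge of -0.26 e. At the saddle point it assigns N6 with a charge of -0.51 e at the transition state and N1 with a charge of -0.16 e.

Now the energies. The calculation gives a barrier above the reactant that comes to 82.6 kcal/mol. For the step as a whole it gives a reaction energy of 12.3 kcal/mol. For the back reaction it gives a reverse barrier above the product that comes to 70.3 kcal/mol.

The verdicts can then be taken item by item. On the height of the saddle point: the blind forecast of 33.0 kcal/mol for the barrier came out 49.6 kcal/mol too low. On the new bond to hydrogen: the blind forecast of 1.30 Å for N1-H3 at the transition state came out 0.20 Å too short. On the ring bond between the nitrogens: the forecast of 1.85 Å for N1-N6 came out 0.56 Å too short. On the position of the saddle point: the blind forecast that the transition state would be central holds: this is a central transition state.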